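Bonds to make and break in `C[S@@:2](=[O:7])[CH2:8][CH2:1]c1ccc(C#N)cc1>>C[S:2][OH:7].N#Cc1ccc([CH:1]=[CH2:8])cc1`: H1-O7 forms, H1-C1 and C8-S2 break, S2-O7 drops to a single bond, and C1-C8 rises to a double bond. As drawn, from left to right, this step is a sulfoxide syn elimination. One molecule goes in and two come out, and no formal charge is drawn on either side.

The reactant is `C[S@@:2](=[O:7])[CH2:8][CH2:1]c1ccc(C#N)cc1`. Start at the sulfur: S2 carries a methyl group, O7 through a drawn double bond, and the methylene carbon C8, and its configuration is drawn as a defined stereocentre. C8 is bonded to S2 and to C1. C1 is a second methylene carbon, bonded to C8 and to a six-membered benzene ring, and H1 is one of its two hydrogens. The ring carries a cyano group para to the carbon that bears C1. Along the skeleton, O7 and H1 are linked through S2, C8 and C1, and the hydrogen that O7 takes comes from the carbon next but one to the sulfur. The two hydrogens on C8, the methyl group, the ring and the cyano group have no bond among the changes.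

Two products result. In `C[S:2][OH:7]`, O7 now bears the former H1 and remains bonded to S2, which keeps its methyl group. In `[CH2:8]=[CH:1]c1ccc(C#N)cc1`, the new double bond joins C1 and C8, with C1 bearing one hydrogen and the ring, and C8 a terminal methylene.

Gas phase, electronic energies, barriers from the reactant at its lowest located minimum; the geometries come from B3LYP-D3(BJ)/def2-SVP. The barrier of this step: 22.6 kcal/mol at B3LYP-D3(BJ)/def2-SVP; 28.7 kcal/mol at B3LYP-D3(BJ)/def2-TZVP; the move, +6.1 kcal/mol. Among the 62 steps of its class computed alike the median move is +6.5 kcal/mol; between +5.8 kcal/mol and +7.3 kcal/mol lie eight of ten: this step lies inside that span. The barrier at B3LYP-D3(BJ)/def2-SVP with the class's median added came within 0.8 kcal/mol of the barrier at B3LYP-D3(BJ)/def2-TZVP in eight of ten or more of these steps: allow for as much on a next step of the class. On this step itself 22.6 kcal/mol with the median added gives 29.1 kcal/mol, 0.4 kcal/mol from the 28.7 kcal/mol at B3LYP-D3(BJ)/def2-TZVP: within that allowance; without the median added the miss is 6.1 kcal/mol; this step is itself among the 62 steps counted.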